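`[BH3-:8][NH3+:3].C/[N:5]=[CH:2]/CC1CCC1>>[BH2:8][NH2:3].C[NH:5][CH2:2]CC1CCC1`

`[BH3-:8][NH3+:3].C/[N:5]=[CH:2]/CC(F)F>>[BH2:8][NH2:3].C[NH:5][CH2:2]CC(F)F`

Each of the two reactions drawn here, read from left to right, is a transfer of two hydrogens from an amine borane to an imine.

What stays the same in both reactions is the amine borane and the reacting part of the imine. In the amine borane, B8 and N3 are joined and each carries three hydrogens, with a formal negative charge on B8 and a formal positive charge on N3. In the imine, N5 bears a methyl group and is doubly bonded to C2, which carries one hydrogen and a methylene carbon. For the cyclobutyl member and the difluoromethyl member alike, two bonds form, H3-N5 and H8-C2, and two break, H3-N3 and B8-H8, while C2-N5 drops to a single bond. The one group that is changed is attached to the methylene carbon: a ring of four carbons in the cyclobutyl member, and a carbon bearing two fluorines and one hydrogen in the difluoromethyl member. That methylene carbon lies between the group and C2, and the group is bonded to no atom that gains or loses a bond. The products are the same aminoborane in both members, with two hydrogens on B8 and two on N3, and a secondary amine, in which N5 holds the methyl group, the former H3 and C2, and C2 now holds the former H8 as well.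

No structure is optimised anew for either level: the geometries are those of B3LYP-D3(BJ)/def2-SVP; gaps of 1.0 kcal/mol or less are left uncalled; the kind of energy and the medium stay the same throughout: electronic energy, in the gas phase; either member's barrier starts from the separated molecules.

The cyclobutyl member's barrier stands at 4.6 kcal/mol and the difluoromethyl member's at 3.4 kcal/mol at B3LYP-D3(BJ)/def2-SVP; the difluoromethyl member's is the lower by 1.2 kcal/mol.

At ωB97M-V/def2-TZVP the barrier is 11.6 kcal/mol for the cyclobutyl member and 12.2 kcal/mol for the difluoromethyl member; at 0.6 kcal/mol apart the two are too close to call.

Set against B3LYP-D3(BJ)/def2-SVP, ωB97M-V/def2-TZVP moves the cyclobutyl member's barrier by +7.0 kcal/mol and the difluoromethyl member's by +8.8 kcal/mol; the gap, the difluoromethyl member's barrier less the cyclobutyl member's, goes from -1.2 kcal/mol to +0.6 kcal/mol: a move of 1.8 kcal/mol.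

Across 77 counted pairs of 79 reactions in this class, the median size of a barrier's move is 7.5 kcal/mol, that of a gap's move 0.5 kcal/mol; 1.2 kcal/mol or less holds for eight of ten gaps; 45 of the pairs have a gap that is called at B3LYP-D3(BJ)/def2-SVP: at ωB97M-V/def2-TZVP the order is kept in 35 of these, turned round in none and too close to call in 10; this pair is among those counted.

When a further pair of the class is taken up, the estimate of the gap at ωB97M-V/def2-TZVP is the gap at B3LYP-D3(BJ)/def2-SVP, to within 1.2 kcal/mol in eight cases of ten; the barriers themselves move at least twice as far: 7.5 kcal/mol in the median against 0.5 kcal/mol; none of these numbers says how accurate either level is.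

Worked on this pair: a move of 1.8 kcal/mol, beyond the 1.2 kcal/mol that eight of ten keep; the difluoromethyl member has the lower barrier at B3LYP-D3(BJ)/def2-SVP; at ωB97M-V/def2-TZVP the two are too close to call.

How often such an estimate holds was counted on some computed cases of the class; for further cases it may hold less often.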